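`C[C@@H](O)[C@@H:11]([OH:7])[CH:6]=[O:9]>>C[C@@H](O)[C:11](=[O:7])[CH2:6][OH:9]` is the first reaction of this case and `C#C[C:1]1([O:2]C)[O:12][CH:8]1O>>C#C[C:1](=[O:12])[CH:8](O)[O:2]C` is the second reaction. How far does the gap between the barrier of the hydrogen shift that turns a hydroxy aldehyde into a hydroxy ketone and the barrier of the methoxy shift that opens an epoxide to a ketone move on the way from electronic energy to free energy?

The first reaction starts from `C[C@@H](O)[C@@H:11]([OH:7])[CH:6]=[O:9]`, a chain of four carbon atoms. One end is a methyl group. Next to it stands a carbon with a hydroxy group; this carbon is unlabelled and keeps all its bonds. Then comes C11, which bears the hydrogen H11 and a hydroxy group made of O7 and H7. The chain ends in the aldehyde carbon C6, doubly bonded to O9 and holding one hydrogen of its own. Two stereocentres are drawn, the unlabelled carbinol carbon and C11. Two bonds form and two break. C11-H11 breaks and C6-H11 forms: H11 passes from the carbinol carbon to the neighbouring aldehyde carbon. O7-H7 breaks and O9-H7 forms: the hydroxy hydrogen passes from one oxygen to the other. C11-O7 rises to a double bond and C6-O9 drops to a single bond. At the transition state the reacting atoms C11, H11, C6, O9, H7 and O7 form a ring of six atoms. The product `C[C@@H](O)[C:11](=[O:7])[CH2:6][OH:9]` has a ketone at C11 where the alcohol was and a primary alcohol at C6 where the aldehyde was. C6 now holds two hydrogens, and C11 has ceased to be a stereocentre. The carbonyl group and the hydroxy group have traded places, and the skeleton of carbon atoms is untouched.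

The second reaction starts from `C#C[C:1]1([O:2]C)[O:12][CH:8]1O`, an epoxide. Its ring of three atoms is made of C1, O12 and C8. C1 bears an ethynyl group and a methoxy group, whose oxygen is O2; C8 bears a hydroxy group and one hydrogen. Each ring carbon is bonded to two oxygen atoms. Here one bond forms and two break. C1-O2 breaks and C8-O2 forms: the methoxy group moves, oxygen and methyl group alike, from one ring carbon to the other. C8-O12 breaks, which opens the epoxide, and C1-O12 rises to a double bond. At the transition state the reacting atoms C1, O2, C8 and O12 form a ring of four atoms. The product `C#C[C:1](=[O:12])[CH:8](O)[O:2]C` is an open chain. C1 is a ketone carbon flanked by the ethynyl group and C8. C8 carries a hydroxy group, the methoxy group and its hydrogen, the pattern of a hemiacetal. Every hydrogen of the molecule stays on the atom that held it at the start.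

Read off the drawings, the two cases share several features. Each is a rearrangement within one molecule, each moves a group from one carbon to its neighbour, and each ends with a ketone next to a carbon that bears oxygen. In each, a carbon-oxygen single bond of the starting material becomes the carbonyl group of the product. They part in much else. The migrating group is a hydrogen atom in the hydroxy aldehyde and a methoxy group in the epoxide. The hydroxy aldehyde is an open chain throughout and has a carbonyl group from the start; the epoxide opens a ring and has a carbonyl group at the end alone. The epoxide bears a triple bond, the hydroxy aldehyde has none. The rings of reacting atoms have six and four members. On the atoms that take part, in the first reaction a hydrogen is among the atoms whose bonds form or break, in the second reaction none is; both start from one molecule and end as one.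

Each barrier is counted from the minimum at the reactant end of the path; all stand at ωB97M-V/def2-TZVP on geometries from B3LYP-D3(BJ)/def2-SVP in the gas phase. Temperature 298.15 K; zero-point and thermal terms from a frequency calculation at B3LYP-D3(BJ)/def2-SVP. The barrier of the first reaction, kind by kind, in kcal/mol: 43.7 (electronic energy), 40.4 (with zero-point energy), 40.0 (enthalpy), 40.7 (free energy, harmonic, 1 atm), 40.7 (free energy, low modes after Grimme, 1 M). For the second reaction, in kcal/mol: 41.2 in electronic energy, 39.2 with zero-point energy, 39.2 as an enthalpy, 39.1 as a free energy (harmonic, 1 atm), 39.2 as a free energy (low modes after Grimme, 1 M). Moving the standard state from 1 atm to 1 M leaves both free-energy barriers as they are: in each reaction one species goes in and one saddle point comes out. Apart from the standard state, the last step moves the first reaction's barrier by 0.0 and the second's by +0.1 kcal/mol: the low modes' treatment after Grimme.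

Between the hydrogen shift of the hydroxy aldehyde and the methoxy shift of the epoxide, counted as the first reaction's barrier less the second's, the gap is +2.5 kcal/mol in electronic energy and +1.5 kcal/mol in free energy (low modes after Grimme, 1 M): it has moved by no more than 1.0 kcal/mol. For the double hydrogen transfer around six atoms, -3.3 kcal/mol is the first reaction's zero-point step; the 1,084 reactions from one molecule with a hydrogen among the atoms whose bonds form or break, whose changing bonds close a ring of six, have a median of -3.9, with the first tenth at -5.4 and the last at -2.1 kcal/mol: it lies between the two tenths. With the methoxy oxygen crossing a ring of four atoms, -2.0 kcal/mol is the second reaction's zero-point step; the 2,894 reactions from one molecule with no hydrogen among the atoms whose bonds form or break, whose changing bonds close a ring of four, have a median of -1.9, with the first tenth at -3.3 and the last at -0.8 kcal/mol: it lies between the two tenths. Placing the hydroxy aldehyde beside the epoxide, the calculation finds that adding zero-point energy moves the first reaction's barrier by -3.3 and the second reaction's by -2.0 kcal/mol: the first reaction's step is the lower by 1.3 kcal/mol. The drawings count eight bonds to hydrogen in the hydroxy aldehyde and six in the epoxide, and above 2,500 cm-1 the first reaction has eight modes in the reactant and six at the saddle point, the second six and six; in both the first count equals the number of bonds to hydrogen atoms. Of the hydrogens, two change partners in the hydroxy aldehyde, and of the two zero-point steps the modes above 2,500 cm-1 give -9.1 in the first reaction and -0.6 kcal/mol in the second, 8.5 kcal/mol apart, the lower in the first reaction; all other modes together give +5.8 in the first and -1.4 kcal/mol in the second. Among pairs of one hydrogen transfer and one shift of a group bound through oxygen or carbon, the zero-point step is the lower where a hydrogen is among the atoms whose bonds form or break, as in 79 of 100 pairs of this kind. The modes above 2,500 cm-1 are the stretches of the bonds to hydrogen; in the first reaction the two bonds to hydrogen that break have no such stretch at the saddle point, and these stretches' zero-point energy comes off the barrier.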